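In `C[N-:7][N+:3]#[C:6]C(F)(F)F` the nitrogen N7 bears a methyl group and a formal negative charge, its neighbour N3 bears a formal positive charge, and the carbon C6 at the far end carries the trifluoromethyl group. In `[CH:5]#[C:9]OCC` the triple bond joins C9, which bears the ethoxy group through its oxygen, to C5, which bears a hydrogen. Each molecule has two reacting ends, so a five-membered ring can close in two orientations. On the substituted carbon at nitrogen path, written in full as `C[N-:7][N+:3]#[C:6]C(F)(F)F.CCO[C:9]#[CH:5]>>CCO[c:9]1[n:7](C)[n:3][c:6](C(F)(F)F)[cH:5]1`, C6-C5 and N7-C9 form. The ethoxy-bearing carbon C9 stands beside the methylated nitrogen in the ring of `CCOc1cc(C(F)(F)F)nn1C`. On the substituted carbon at carbon path, `C[N-:7][N+:3]#[C:6]C(F)(F)F.CCO[C:9]#[CH:5]>>CCO[c:9]1[c:6](C(F)(F)F)[n:3][n:7](C)[cH:5]1`, C6-C9 and N7-C5 form. The ethoxy and trifluoromethyl groups stand on adjacent ring carbons in `CCO[c:9]1[cH:5][n:7](C)[n:3][c:6]1C(F)(F)F`, with C5 and its hydrogen beside the methylated nitrogen.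

From these structures the forecaster reasoned that the ethoxy group would build up electron density on C5, and that C9 would be the electrophilic end. It reasoned that the trifluoromethyl group would make C6 electrophilic, and that N7 would be the nucleophilic end. The forecaster judged that C5 should pair with C6 and N7 with C9. The opposite pairing should bring C9 onto electrophilic C6, a mismatch of polarity with a weaker orbital interaction. The forecaster thought that the adjacent ethoxy and trifluoromethyl groups would add to this penalty. The forecaster expected that the substituted carbon at nitrogen path would have the lower barrier, and that the gap between the two would be clear.

For the energies that now enter, unless something else is named, an energy here is an electronic energy at ωB97M-V/def2-TZVP on geometries from B3LYP-D3(BJ)/def2-SVP in the gas phase, and a barrier is counted from the separated molecules. On the order of the two barriers, the blind forecast that the substituted carbon at nitrogen path would have the lower barrier holds: the barrier in electronic energy above the separated molecules at ωB97M-V/def2-TZVP//B3LYP-D3(BJ)/def2-SVP in the gas phase on the substituted carbon at nitrogen path, 7.4 kcal/mol, is lower than that on the substituted carbon at carbon path, 9.2 kcal/mol. The blind forecast of 3.5 kcal/mol for the gap by which the substituted carbon at nitrogen path would lie below the other, both barriers taken in electronic energy above the separated molecules at ωB97M-V/def2-TZVP//B3LYP-D3(BJ)/def2-SVP in the gas phase, came out 1.7 kcal/mol too large, which counts as a hit. In the calculation, the barrier in electronic energy above the separated molecules at ωB97M-V/def2-TZVP//B3LYP-D3(BJ)/def2-SVP in the gas phase of the substituted carbon at nitrogen path lies 1.8 kcal/mol below that of the substituted carbon at carbon path, and the substituted carbon at nitrogen path is favoured over the substituted carbon at carbon path, of the paths computed. For the two rings formed, the reaction energy in electronic energy between the separate, relaxed molecules of the two sides at ωB97M-V/def2-TZVP//B3LYP-D3(BJ)/def2-SVP in the gas phase on the substituted carbon at nitrogen path, -125.9 kcal/mol, is lower than that on the substituted carbon at carbon path, -119.7 kcal/mol. With the method that produced the geometries, the barrier in electronic energy above the separated molecules at B3LYP-D3(BJ)/def2-SVP in the gas phase on the substituted carbon at carbon path, 5.0 kcal/mol, is higher than that on the substituted carbon at nitrogen path, 0.4 kcal/mol.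

Attention now moves to the transition states themselves. For the analysis there, charges are IAO charges and bond orders are Wiberg bond orders in the IAO basis, at B3LYP-D3(BJ)/def2-SVP. At each of them the reacting atoms form a ring of five atoms, and the transition state is early in both paths. The optimised structure on one path has C6-C5 at 2.17 Å and N7-C9 at 3.19 Å at the transition state of the substituted carbon at nitrogen path. Its counterpart shows C6-C9 at 2.24 Å and N7-C5 at 2.59 Å at the transition state of the substituted carbon at carbon path.

The two reacting ends of the first molecule can now be compared across the pair. At the carbon bearing the trifluoromethyl group, the charge on C6 at the transition state of the substituted carbon at carbon path, -0.06 e, and that at the transition state of the substituted carbon at nitrogen path, -0.07 e, are about the same. At the nitrogen bearing the methyl group, the charge on N7 at the transition state of the substituted carbon at nitrogen path, -0.25 e, is more negative than that at the transition state of the substituted carbon at carbon path, -0.17 e.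

Does the charge on N7 at the transition state go along with the barrier in this pair?

In this pair the lower barrier in electronic energy above the separated molecules at ωB97M-V/def2-TZVP//B3LYP-D3(BJ)/def2-SVP in the gas phase goes with the more negative charge on N7 at the transition state.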